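Note for later, reading the drawing before anything else: `CC(N)(C[CH:1](C)O)[C:7](O)=[O:8]>>CC1(N)C[C:1](C)(O)[C:7]1(O)[OH:8]`. The left side is an amino acid with a carboxylic acid group at C7 and a secondary alcohol carbon at C1. By its class are meant the steps of two public data sets, computed anew, that share its pattern of bonds formed, broken and changed in order between the same elements.

Now the neighbours. C7 is the acid carbon: double-bonded to O8, single-bonded to a hydroxyl group, and attached to a carbon that carries a methyl group and an amino group. That carbon is joined through a methylene group to C1. C1 carries a hydroxyl group, a methyl group and the hydrogen H1, with the methylene group as its fourth neighbour. So C1 and C7 sit at the two ends of a short chain, with two carbons between them. The molecule is open-chain as drawn, and both sides are neutral: one molecule goes in, one isomer comes out.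

Four bonds change in the same step. C1-C7 forms, joining the alcohol carbon to the acid carbon. C1-H1 breaks, and O8-H1 forms on the carbonyl oxygen. C7-O8 drops to a single bond. The amino group, both methyl groups and the two original hydroxyl groups stay as drawn. At the saddle point, C1, H1, O8 and C7 make up a ring of four atoms.

New in the product is a cyclobutane ring of four carbons: C1, C7, the methylene carbon and the carbon with the amino group. C7 now bears two hydroxyl groups, and C1 bears C7 where it had H1.

Counted from the minimum at the reactant end of the path: electronic energies, gas phase, geometries from B3LYP-D3(BJ)/def2-SVP throughout. Between M06-2X/def2-TZVP and ωB97M-V/def2-TZVP this step's barrier moves by -0.3 kcal/mol: from 91.7 kcal/mol to 91.4 kcal/mol. Eight of ten of the 95 steps of its class computed alike show a move between -1.8 kcal/mol and +0.6 kcal/mol, with a median of -0.4 kcal/mol: this step lies inside that span. Between M06-2X/def2-TZVP and ωB97M-V/def2-TZVP the class's median move is small, -0.4 kcal/mol: on a next step of this class computed alike it is the allowance that counts: 1.4 kcal/mol around the barrier at M06-2X/def2-TZVP with the median added, as in eight of ten or more of these steps. This step's own sum, 91.3 kcal/mol, misses its barrier at ωB97M-V/def2-TZVP by 0.1 kcal/mol: within the allowance; taken as it is, the barrier at M06-2X/def2-TZVP misses that at ωB97M-V/def2-TZVP by 0.3 kcal/mol; this step is one of the 95 steps counted.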